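In the azide `N#CC[N:5]=[N+:1]=[N-:2]` a cyanomethyl group sits on N5, while N2 is the free end of the three-nitrogen chain. In the alkene `CNC(=O)[CH:3]=[CH2:8]` the carbon C3 carries the N-methylamide group and C8 is an unsubstituted methylene end. The product `CNC(=O)[C@H:3]1[N:5](CC#N)[N:1]=[N:2][CH2:8]1` shows what must happen: N5-C3 forms and N2-C8 forms, so a five-membered ring closes, and C3-C8 and N5-N1 each drop to a single bond. The reacting atoms pass through a ring of five atoms at the saddle point, and the path is the one with the amide carbonyl group s-trans to the reacting C3-C8 double bond.

The forecaster reasoned that additions of azides to alkenes of this kind should be slow at room temperature. It thought that the cyano group would take some nucleophilicity from the azide, and it expected the dispersion-inclusive functional to bring the barrier down a bit. For the reaction energy the forecaster argued that two pi bonds would be traded for two sigma bonds, while the conjugation of the alkene with its amide would be given up.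

A convention comes before any energy: unless something else is named, an energy here is an electronic energy at ωB97M-V/def2-TZVP on geometries from B3LYP-D3(BJ)/def2-SVP in the gas phase, and a barrier is counted from the separated molecules. For this saddle point the calculation finds a barrier of 14.5 kcal/mol in electronic energy above the separated molecules at ωB97M-V/def2-TZVP//B3LYP-D3(BJ)/def2-SVP in the gas phase. On the climb, the blind forecast of 18.5 kcal/mol for the barrier in electronic energy above the separated molecules at ωB97M-V/def2-TZVP//B3LYP-D3(BJ)/def2-SVP in the gas phase came out 4.0 kcal/mol too high. The two sides of the reaction are separated by a reaction energy in electronic energy between the separate, relaxed molecules of the two sides at ωB97M-V/def2-TZVP//B3LYP-D3(BJ)/def2-SVP in the gas phase that comes to -32.0 kcal/mol. The blind forecast of -26.0 kcal/mol for the reaction energy in electronic energy between the separate, relaxed molecules of the two sides at ωB97M-V/def2-TZVP//B3LYP-D3(BJ)/def2-SVP in the gas phase came out 6.0 kcal/mol too high.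

The same saddle point carries other numbers once the kind of energy changes. Zero-point energy is the vibrational energy that a molecule keeps even in its lowest vibrational state. With this term added, the result is a barrier of 16.0 kcal/mol in electronic energy with zero-point energy above the separated molecules at ωB97M-V/def2-TZVP//B3LYP-D3(BJ)/def2-SVP in the gas phase. The enthalpy comes next, with a barrier of 15.2 kcal/mol in enthalpy above the separated molecules at ωB97M-V/def2-TZVP//B3LYP-D3(BJ)/def2-SVP in the gas phase. In the harmonic free energy the computed value is a barrier of 29.6 kcal/mol in free energy (harmonic, 1 atm) above the separated molecules at ωB97M-V/def2-TZVP//B3LYP-D3(BJ)/def2-SVP in the gas phase. Treating the low modes after Grimme gives a barrier of 30.0 kcal/mol in free energy (low modes after Grimme, 1 atm) above the separated molecules at ωB97M-V/def2-TZVP//B3LYP-D3(BJ)/def2-SVP in the gas phase. The other standard state leaves a barrier of 28.1 kcal/mol in free energy (low modes after Grimme, 1 M) above the separated molecules at ωB97M-V/def2-TZVP//B3LYP-D3(BJ)/def2-SVP in the gas phase.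

The starting point of the count is the remaining choice. The two partners form a complex on the way to the saddle point, and from that zero the optimised structures yield a barrier of 20.8 kcal/mol in electronic energy above the complex of the two partners at ωB97M-V/def2-TZVP//B3LYP-D3(BJ)/def2-SVP in the gas phase.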